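Student: How high is the barrier of this step, and how far does that number differ from level to level?

Tutor: Two bonds have to be made and none is drawn as broken in `Clc1cccc([N+:6]#[C-:7])c1.Cl[c:4]1[n:3][n:8][c:10](Cl)[n:9][n:2]1>>Clc1cccc([N:6]=[C:7]2[C@@:4]3(Cl)[N:3]=[N:8][C@:10]2(Cl)[N:9]=[N:2]3)c1`: C7-C4 and C7-C10. Both new bonds end on C7, the terminal carbon of the isocyanide. That carbon is bonded to N6, and N6 carries the benzene ring with its chlorine. C4 and C10 are the two chlorine-bearing carbons of the six-membered ring, opposite each other, with N3 and N8 on one side and N2 and N9 on the other. As drawn, from left to right, this step is a [4+1] cycloaddition of an isocyanide to a 1,2,4,5-tetrazine.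

In the product as drawn, C7 bridges C4 and C10, and each of these two carbons keeps its chlorine. N2-N9 and N8-N3 rise to double bonds. C4-N2, C4-N3, N9-C10 and C10-N8 drop to single bonds. C7-N6 drops to a double bond.

The saddle point and the minima on both sides were optimised at B3LYP-D3(BJ)/def2-SVP. The levels B3LYP-D3(BJ)/def2-TZVP and ωB97X-D/def2-SVP enter as single points on those structures. Two questions are open. What does a change of basis set alone do to the barrier? And what does another functional on the same basis set do to it?

Here the level is B3LYP-D3(BJ)/def2-SVP in the gas phase, energies are told in electronic energy and a barrier is measured from the separated molecules, save where something else is named. Start with the basis set. In the calculation, going from B3LYP-D3(BJ)/def2-SVP to B3LYP-D3(BJ)/def2-TZVP//B3LYP-D3(BJ)/def2-SVP, in electronic energy in the gas phase, raises the barrier, counted from the separated molecules, by 3.6 kcal/mol. Then the other functional: going from B3LYP-D3(BJ)/def2-SVP to ωB97X-D/def2-SVP//B3LYP-D3(BJ)/def2-SVP, in electronic energy in the gas phase, raises the barrier, counted from the separated molecules, by 2.5 kcal/mol.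

Now the barriers themselves. As computed, level after level on the same structures (the saddle point and the minima on both sides, from B3LYP-D3(BJ)/def2-SVP), the barrier in electronic energy above the separated molecules in the gas phase reads 10.1 kcal/mol at B3LYP-D3(BJ)/def2-SVP, 13.7 kcal/mol at B3LYP-D3(BJ)/def2-TZVP and 12.6 kcal/mol at ωB97X-D/def2-SVP.

What about the two ends of the step, the separate isocyanide and ring on one side and the bridged product on the other? The step has a reaction energy that comes to -5.6 kcal/mol in electronic energy between the separate, relaxed molecules of the two sides at B3LYP-D3(BJ)/def2-SVP in the gas phase. With the other basis set, the step has a reaction energy that comes to -1.6 kcal/mol in electronic energy between the separate, relaxed molecules of the two sides at B3LYP-D3(BJ)/def2-TZVP//B3LYP-D3(BJ)/def2-SVP in the gas phase. With the other functional, the step has a reaction energy that comes to -7.5 kcal/mol in electronic energy between the separate, relaxed molecules of the two sides at ωB97X-D/def2-SVP//B3LYP-D3(BJ)/def2-SVP in the gas phase.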